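Exam question: trace the reaction `C=CC[N:5]=[N+:2]=[N-:6].N#CC[CH:1]=[CH2:7]>>C=CC[N:5]1[N:2]=[N:6][CH2:7][C@H:1]1CC#N` along its path, and state where its transition state lies and how high its barrier stands.

At the reactant end of the path the drawing shows two molecules. One of them, `C=CC[N:5]=[N+:2]=[N-:6]`, is an azide: a chain of three nitrogen atoms, N5, N2 and N6, with a formal positive charge drawn on N2 and a formal negative charge drawn on N6. N5 carries an allyl group, joined through its methylene carbon. The other molecule, `N#CC[CH:1]=[CH2:7]`, holds a carbon-carbon double bond between C1 and C7. C7 is a methylene end, and C1 bears one hydrogen and a cyanomethyl group. The double bond of the allyl group and the cyano group are drawn alike on both sides of the arrow.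

The labels say what has to happen. Two bonds form: N5-C1 and N6-C7. C1-C7 drops to a single bond. N5-N2 drops to a single bond. The formal charges on N2 and N6 are gone from the drawing of the product. That product, `C=CC[N:5]1[N:2]=[N:6][CH2:7][C@H:1]1CC#N`, holds a five-membered ring of three nitrogen atoms and two carbon atoms. The ring runs from N5 through N2, N6 and C7 to C1, which closes on N5. The allyl group stays on N5, and the cyanomethyl group stays on C1.

The step drawn here, read from left to right, is a 1,3-dipolar cycloaddition of an azide to an alkene.

Energies are given in electronic energy at B3LYP-D3(BJ)/def2-SVP in the gas phase and a barrier is counted from the complex of the two partners, unless something else is named. Bond orders are Wiberg bond orders in the IAO basis and charges are IAO charges.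

Where does the transition state lie? The transition state comes at 46% of the stretch of the path in which the bonds change. How high does it stand? The calculation gives an 18.1 kcal/mol barrier at B3LYP-D3(BJ)/def2-SVP in the gas phase, in electronic energy, above the complex of the two partners. Beside it stands a 23.0 kcal/mol barrier at ωB97M-V/def2-TZVP//B3LYP-D3(BJ)/def2-SVP in the gas phase, in electronic energy, above the complex of the two partners. How far have the bond changes come there? Judged by how far the bond changes have come at the transition state, 37% on average (under 40% early, over 60% late), the transition state is early; the per cent of the stretch says where it lies on the way, which is another measure. The path has a single stage.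

The atoms to look at now are N5 and C1, and N6 and C7. In the calculation, the point at 50% of the stretch of the path in which the bonds change has an electronic energy at B3LYP-D3(BJ)/def2-SVP in the gas phase of 18.0 kcal/mol above the complex of the two partners, with 2.12 Å for N5-C1 (bond order 0.38), 2.04 Å for N6-C7 (0.45). Then N5-C1 and N6-C7 once more. The calculation finds that the point at 97% of that stretch has an energy of -12.3 kcal/mol, with 1.63 Å for N5-C1 (bond order 0.88), 1.55 Å for N6-C7 (0.95).

From the point at 97% of that stretch the energy has 10.2 kcal/mol yet to fall to the minimum at the product end of the path. Computed for the step is a -22.5 kcal/mol reaction energy at B3LYP-D3(BJ)/def2-SVP in the gas phase, in electronic energy, between the minima at the two ends of the path.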